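How high is the barrier of the step below, and what are the lengths of the bonds to the proton at its transition state?

The forecaster could see the structures and the bonds that change, and it saw no number of the calculation. The reaction as drawn is `Fc1ccc(/[N:4]=[CH:5]\c2sccc2-c2ccccc2Cl)cc1.O=[C:8]([C@@H]1CCC[N:2]1[C:7]1=[CH:11]COCC1)[OH:6]>>O=[C:8]([C@@H]1CCC/[N+:2]1=[C:7]1/CCOC[C@H:11]1[C@H:5](c1sccc1-c1ccccc1Cl)[NH:4]c1ccc(F)cc1)[O-:6]`. The drawing shows an addition of a proline enamine to an imine.

In the substrate N4 bears a fluorinated aryl ring, and C5 bears a thiophene ring with a chlorophenyl group on the neighbouring ring carbon. The pyranone proline enamine holds a five-membered ring and a six-membered ring with one ring oxygen. In the reactants N4 and C5 share the imine double bond, C7 and C11 share the enamine double bond, and H6 is bonded to O6 of the acid group. In the product C5-C11 and N4-H6 are new bonds, and H6-O6 is lost. C7-C11 becomes a single bond, N4-C5 becomes single, and N2-C7 becomes double. As drawn, N2 carries a positive charge in the product and O6 a negative one.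

The internal acid was thought to make the step feasible in the gas phase. Proton transfer would neutralise the negative charge developing on N4. The carboxylate would sit close to the developing iminium centre and stabilise it. The forecaster judged the enamine a good donor and the imine only moderately electrophilic. The forecaster assumed that the acid bound N4 in the reference. Bringing C5 and C11 together should then be the main organisation needed. The forecaster judged the entropy cost of the tighter ring to be small. The forecaster inferred its barrier from these points.

For the proton, the forecaster reasoned that N4 grows strongly basic as the carbon-carbon bond forms. The proton should therefore stand nearly shared between O6 and N4. It should lie slightly closer to O6 because the aryl imine nitrogen is only moderately basic. The forecaster guessed one length for each of the two bonds to H6 from this.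

Both energies and geometries stem from a neural network potential named OrbMol v2. The measure is gas-phase free energy (298 K, 1 atm, low modes after Grimme), from the complex of the two partners. The computation shows a 19.0 kcal/mol barrier. The blind guess of 13.0 kcal/mol for the barrier proved 6.0 kcal/mol too low. This reaction carries a 3.6 kcal/mol reaction energy between the minima at either end. The barrier is counted from one conformer and arrangement of the partners, and a lower one may exist.

Now the saddle point itself. GFN2-xTB gave the bond orders, of Wiberg's kind. The three bonds that form or break show C5-C11 with a bond order of 0.31 at the transition state, N4-H6 with a bond order of 0.70 and H6-O6 with a bond order of 0.18. The enamine part has C7-C11 with a bond order of 1.40 and N2-C7 with a bond order of 1.35. The imine and the acid group have N4-C5 with a bond order of 1.44 and O6-C8 with a bond order of 1.39.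

The carbon-carbon contact shows a C5-C11 distance of 2.26 Å at the saddle, set beside C5-C11 at 1.56 Å at the path's end. The nitrogen side of the proton comes next, with an N4-H6 separation of 1.02 Å at the product end of the path. Set beside it stands N4-H6 measuring 1.09 Å in the transition state. The forecast of 1.30 Å for N4-H6 came out 0.21 Å too long. The oxygen side opens with H6-O6 of length 1.00 Å at the path's start. Opposite it stands H6-O6 measuring 1.48 Å at the saddle point. The forecast of 1.20 Å for H6-O6 came out 0.28 Å too short. The potential was fitted to ωB97M-V in def2-TZVPD. To match DFT on like steps, the energy of the saddle point was lowered by three tenths of a kcal/mol.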